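Notes to self, reading `COC[C:4]#[N+:3][CH-:7]/[CH:6]=[CH:1]\[CH3:9]>>COC/[CH:4]=[N:3]/[CH:7]=[CH:6]\[CH:1]=[CH2:9]` as drawn: C4, the nitrile carbon, carries a methoxymethyl group and is triply bonded to N3, which bears the formal positive charge. N3 is joined to C7, which bears the formal negative charge and one hydrogen. C7 is joined to C6, C6 is double-bonded to C1, and C1 carries the methyl carbon C9, which holds H9.

The step drawn here, read from left to right, is a [1,6] shift of hydrogen from a methyl group, cis to the dipole on the far carbon of the vinyl group, to the nitrile carbon of a C-vinyl nitrile ylide, giving a 2-azatriene.

H9 is the atom in transit: H9-C9 breaks and H9-C4 forms. Along the chain, C9-C1 rises to a double bond, C1-C6 drops to a single bond and C6-C7 rises to a double bond. New in the product: the formal charges are gone, C4 bears the former H9 beside the methoxymethyl group and has a double bond to N3, and C9 is a methylene end.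

The geometries come from B3LYP-D3(BJ)/def2-SVP; the barriers, electronic energies in the gas phase, count from the reactant at its lowest located minimum. Between B3LYP-D3(BJ)/def2-SVP and ωB97M-V/def2-TZVP this step's barrier moves by +2.7 kcal/mol: from 12.4 kcal/mol to 15.1 kcal/mol. Computed alike, 166 steps of its class show a median move of +2.8 kcal/mol; the middle eight tenths reach from +2.0 kcal/mol to +3.6 kcal/mol: this step lies inside that span. For a next step of this class computed alike, add the class's median to its barrier at B3LYP-D3(BJ)/def2-SVP and allow 0.8 kcal/mol either way for the barrier at ωB97M-V/def2-TZVP: in the class itself that held for eight of ten or more of the steps. Left as it stands, this step's 12.4 kcal/mol at B3LYP-D3(BJ)/def2-SVP lies 2.7 kcal/mol from its barrier at ωB97M-V/def2-TZVP; with the median added the sum reads 15.2 kcal/mol and misses by 0.1 kcal/mol: within the allowance. This step is not among the 166 steps counted.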